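Here is the reaction as drawn: `C[CH:1](C)O.C=[CH:5][NH:3]N>>C=[CH:5][C:1](C)(C)O.N[NH2:3]`. The forecaster thought of a four-center exchange on first sight of these structures.

I check the drawing myself. Partner A is `C[CH:1](C)O`, which bears C1 and H1, and partner B is `C=[CH:5][NH:3]N`, which bears N3 and C5. C1 carries the hydroxyl group, two methyl groups and H1. N3 carries C5, an amino nitrogen and its own hydrogen. C5 is one end of the vinyl group. On the product side C5 stands on C1, and the former H1 stands on N3. I commit to the bookkeeping now. C1-H1 breaks. N3-C5 breaks. C1-C5 forms. H1-N3 forms. Two bonds go and two bonds come. The hydroxyl group stays on C1, and so do the two methyl groups. The amino nitrogen stays on N3. The vinyl group keeps its double bond. So the whole change sits on four atoms: C1, H1, N3 and C5.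

Back to the forecaster. The forecaster reasoned that this array would have no pericyclic relief. It thought, mistakenly, that the shifting electrons would find no pi system to spread into; C5 is itself part of the vinyl pi bond. It argued that the hydrogen would be forced to sit between two atoms that would themselves be nearly bonded. It expected the price to be of the order found for formally forbidden four-center processes. It thought the carbon-hydrogen bond at the tertiary C1 would be relatively weak. It thought the oxygen lone pairs and the methyl groups would stabilize any partial positive or radical character at C1. It reasoned, mistakenly, that the amino group would raise the basicity of N3; an amino group on nitrogen withdraws inductively and, if anything, lowers the basicity. It thought the double bond next to C5 could absorb distortion. It judged that these substituents would moderate the price and would not remove it. It expected a central transition state, with the hydrogen roughly midway in its transfer. It expected C1-H1 to be stretched and C1-C5 to be still long. It reasoned that carbon-carbon bond formation should lag behind the lighter hydrogen motion.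

Now I leave the drawing and go to the calculation. I ask how high the climb is. Barriers are counted from the complex of the two partners; unless something else is named they are given in electronic energy, in the gas phase, at B3LYP-D3(BJ)/def2-SVP. The calculation gives an 84.6 kcal/mol barrier in electronic energy above the complex of the two partners at B3LYP-D3(BJ)/def2-SVP in the gas phase. The blind forecast of 62.0 kcal/mol for the barrier in electronic energy above the complex of the two partners at B3LYP-D3(BJ)/def2-SVP in the gas phase lies 22.6 kcal/mol under the calculated value.

Next I look at each partner on its own. The electronic distortion energy of partner B at B3LYP-D3(BJ)/def2-SVP in the gas phase, 16.5 kcal/mol, is smaller than that of partner A, 95.3 kcal/mol. Against those two costs stands an electronic interaction energy of -36.0 kcal/mol between the two distorted partners at the transition state at B3LYP-D3(BJ)/def2-SVP in the gas phase.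

Now the motion at the top. The saddle point has a single imaginary frequency of 447i cm-1. Of the stretching of the four forming and breaking bonds in the imaginary mode, C1-H1 makes up 91%.

I commit to the hydrogen next, and I take the breaking bond. The optimised structure has a C1-H1 distance of 1.10 Å at the reactant end of the path and a C1-H1 distance of 2.02 Å at the transition state. The forecast of 1.40 Å for C1-H1 is 0.62 Å shorter than the calculated value.

On the nitrogen side I find an H1-N3 distance of 1.05 Å and an H1-N3 distance of 1.02 Å at the product end of the path.

Then the new carbon-carbon bond. The path ends at a C1-C5 distance of 1.51 Å, and the saddle point has a C1-C5 distance of 2.52 Å at the transition state. The forecast of 2.15 Å for C1-C5 is 0.37 Å shorter than the calculated value.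

The carbon-nitrogen bond shows an N3-C5 distance of 1.38 Å at the reactant end of the path and an N3-C5 distance of 1.48 Å at the transition state.

How far has each bond come? By bond order is meant the Wiberg bond order in the IAO basis, by charge the IAO charge. C1-H1 has made 91% of its change in bond order at the transition state, and H1-N3 has made 81% of its change in bond order. So the hydrogen is further along in its transfer than the forecaster's guess of roughly midway. C1-C5 has made 22% of its change in bond order, and N3-C5 has made 22% of its change in bond order. Along the path C1-H1 and H1-N3 change together. Along the path the bonds change in one stage. The four forming and breaking bonds have made 54% of their change in bond order on average at the transition state. As to the look of the transition state, the blind forecast that the transition state would be central holds: this is a central transition state.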